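In the reaction `C[C@H:3](c1ccc(Cl)cc1)[c:4]1[n:6][o:2][c:1](=O)[o:8]1>>C[C@H:3](c1ccc(Cl)cc1)[N:6]=[C:4]=[O:8].O=[C:1]=[O:2]`, which bonds are new, which are gone, and what stands at the reacting atoms?

C3 of the reactant `C[C@H:3](c1ccc(Cl)cc1)[c:4]1[n:6][o:2][c:1](=O)[o:8]1` carries a methyl group, a hydrogen and a phenyl ring with chlorine para to C3, and its fourth bond joins it to C4 of a five-membered ring. The step drawn here, read from left to right, is a loss of carbon dioxide from a dioxazolone to an isocyanate (the Lossen type). The ring atoms, in order, are C4, N6, O2, C1 and O8. C1 bears a carbonyl oxygen outside the ring, an atom without a label, and C3 is the one substituent on C4. N6, O2 and O8 carry no substituent in the reactant.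

The product side holds two molecules. The first, `C[C@H:3](c1ccc(Cl)cc1)[N:6]=[C:4]=[O:8]`, is the isocyanate, with the chain C3, N6, C4, O8. The second, `O=[C:1]=[O:2]`, is carbon dioxide, made of C1, O2 and the unlabelled carbonyl oxygen.

One bond is new: C3-N6 forms. Three bonds are gone: C3-C4 breaks, N6-O2 breaks and C1-O8 breaks. C3 passes from C4 to N6, and as drawn N6 stands in the place that C4 held at this stereocentre. The breaking of N6-O2 and C1-O8 parts the ring into the two product molecules, one holding N6, C4 and O8, the other holding C1 and O2. In the isocyanate, C4-O8 rises to a double bond. In carbon dioxide, O2-C1 rises to a double bond.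

All energies are electronic energies in the gas phase; the geometries come from B3LYP-D3(BJ)/def2-SVP and stay the same at both levels; by reaction energy is meant the difference between the separate, relaxed molecules of the two sides. The reaction energy of this step is -43.7 kcal/mol at B3LYP/def2-SVP, -40.0 kcal/mol at B3LYP-D3(BJ)/def2-SVP, a shift of +3.7 kcal/mol. Within the class, over 256 counted steps, the shift has its median at +3.5 kcal/mol; +3.2 kcal/mol to +4.2 kcal/mol holds eight of ten; among those counted, this step lies inside that span. Given a further step of the class, the class's rule gives its reaction energy at B3LYP-D3(BJ)/def2-SVP as the one at B3LYP/def2-SVP plus 3.5 kcal/mol, allowing 0.7 kcal/mol (how far the span above reaches from its median); the margin is on the shift between the two levels alone, not on how accurate either level is. Applied to this step, the rule turns -43.7 kcal/mol into -40.2 kcal/mol (plus 3.5 kcal/mol), against -40.0 kcal/mol at B3LYP-D3(BJ)/def2-SVP, 0.2 kcal/mol away, inside the margin.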